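In `Fc1ccc([C:6]#[CH:9])cc1.C[B:5](Cl)[Cl:7]>>C[B:5](Cl)/[C:6](c1ccc(F)cc1)=[CH:9]\[Cl:7]` the bonds to make are C6-B5 and C9-Cl7, and the bond to break is B5-Cl7. The atom Cl7 leaves boron for the terminal carbon C9, which keeps its hydrogen. Boron takes up C6, the alkyne carbon that carries the fluorophenyl ring, and it keeps its methyl group and its second chlorine. C6-C9 is drawn triple on the left and double on the right.

As drawn, from left to right, this step is a haloboration of an alkyne, boron and the halogen adding to one side over four centres.

One saddle point links the two ends of this path, yet its barrier can be quoted as several numbers. How high is the barrier? From which point is it counted? And what becomes of the number when another method assigns the energy to the same structures?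

The height needs a convention: unless something else is named, barriers are counted from the separated molecules and given in electronic energy, in the gas phase, at ωB97M-V/def2-TZVP//B3LYP-D3(BJ)/def2-SVP. For this saddle point the calculation finds a barrier that comes to 20.2 kcal/mol above the separated molecules, in electronic energy at ωB97M-V/def2-TZVP//B3LYP-D3(BJ)/def2-SVP in the gas phase.

Does that number stay put when the zero moves? The two partners can meet in a complex on the way to the saddle point, and that minimum is a starting point of its own. The step then shows a barrier that comes to 24.9 kcal/mol above the complex of the two partners, in electronic energy at ωB97M-V/def2-TZVP//B3LYP-D3(BJ)/def2-SVP in the gas phase.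

How far apart do the two zeros lie? Counted from the complex of the two partners the barrier in electronic energy at B3LYP-D3(BJ)/def2-SVP in the gas phase is 6.5 kcal/mol higher than counted from the separated molecules. Keep basis-set superposition in mind: with a double-zeta basis, partners that sit close use each other's basis functions, so the complex and the saddle point both come out a few kcal/mol too low relative to the separated molecules.

Now the zero returns to the separated molecules, and the geometries stay untouched. What does a change of method make of the same saddle point? With the saddle point and the minima on both sides kept as optimised at B3LYP-D3(BJ)/def2-SVP, the barrier in electronic energy above the separated molecules in the gas phase comes to 16.8 kcal/mol at B3LYP-D3(BJ)/def2-SVP, 13.6 kcal/mol at PBE0-D3(BJ)/def2-SVP, 16.7 kcal/mol at PBE0-D3(BJ)/def2-TZVP, 18.9 kcal/mol at ωB97X-D/def2-SVP and 20.2 kcal/mol at ωB97M-V/def2-TZVP.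

Each of these values can also be set against the method that supplied the geometries. One case keeps the basis and swaps the functional: from B3LYP-D3(BJ)/def2-SVP to PBE0-D3(BJ)/def2-SVP//B3LYP-D3(BJ)/def2-SVP the barrier, counted from the separated molecules, falls by 3.2 kcal/mol; both barriers are in electronic energy in the gas phase. A second case swaps the functional and the basis: from B3LYP-D3(BJ)/def2-SVP to PBE0-D3(BJ)/def2-TZVP//B3LYP-D3(BJ)/def2-SVP the barrier, counted from the separated molecules, moves by 0.1 kcal/mol: the two values count as about the same; both barriers are in electronic energy in the gas phase. A third keeps the basis and swaps the functional again: from B3LYP-D3(BJ)/def2-SVP to ωB97X-D/def2-SVP//B3LYP-D3(BJ)/def2-SVP the barrier, counted from the separated molecules, rises by 2.1 kcal/mol; both barriers are in electronic energy in the gas phase.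

Where does the step lead? The end of the path is `C[B:5](Cl)/[C:6](=[CH:9]\[Cl:7])c1ccc(F)cc1`, with boron on C6 and chlorine on C9. The step has a reaction energy of -7.3 kcal/mol between the minima at the two ends of the path, in electronic energy at ωB97M-V/def2-TZVP//B3LYP-D3(BJ)/def2-SVP in the gas phase. The same path has a reaction energy of -8.5 kcal/mol between the minima at the two ends of the path, in electronic energy at B3LYP-D3(BJ)/def2-SVP in the gas phase.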